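Here is the step as drawn, and you read it from left to right: `C1CC1[N+:8](=[CH2:5])[O-:2].COC[C:4]#[C:3]C>>COC[C:4]1=[C:3](C)[CH2:5][N:8](C2CC2)[O:2]1`. As drawn, from left to right, this step is a 1,3-dipolar cycloaddition of a nitrone to an alkyne. What sits at the reacting atoms? On the nitrone, N8 carries a cyclopropyl group and the formal positive charge. N8 is also joined to a methylene end, C5, by a double bond, and to O2, which bears the formal negative charge. On the alkyne, you find a methyl group on C3 and a methoxymethyl group on C4, and neither alkyne carbon carries a hydrogen. Which new bonds do you have to draw? Two bonds form: C5-C3 forms, from the methylene end to the alkyne carbon with the methyl group, and O2-C4 forms, from the oxygen to the alkyne carbon with the methoxymethyl group. What becomes of the multiple bonds? C5-N8 drops to a single bond, and C3-C4 drops to a double bond. And the formal charges? The product, drawn as a five-membered ring of O2, N8, C5, C3 and C4, carries none. The geometries are those optimised in the gas phase, and a solvent model enters by single-point energies on them; barriers are told in electronic energy, at B3LYP-D3(BJ)/def2-SVP; each barrier stands above the separated molecules. For this step the calculation gives a barrier of 9.3 kcal/mol in the gas phase and of 10.9 kcal/mol in a conductor-like polarizable continuum model of toluene, and the shift is +1.6 kcal/mol. Taking the 474 counted steps of the class together, eight of ten shifts lie from +1.3 kcal/mol to +2.7 kcal/mol, around a median of +2.1 kcal/mol; this step, itself counted, lies within that span. If a further step of this class is in question, add 2.1 kcal/mol to the value in the gas phase, and the result estimates that step's barrier in the conductor-like model of toluene; the margin on that is 0.8 kcal/mol, the farthest that the span runs from its median; the margin tells how well the one medium's barrier can stand in for the other's, nothing on the continuum model's accuracy. Carried out on this step, the rule gives 9.3 kcal/mol plus 2.1 kcal/mol, that is 11.4 kcal/mol; the barrier computed in the conductor-like model of toluene is 10.9 kcal/mol; the two lie 0.5 kcal/mol apart, inside the margin; with nothing added the gap would be 1.6 kcal/mol.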